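Student: In this formyl shift, where along the path does the top of the hill come, and how high is it?

Let us begin with what the drawing shows. The reactant is `N/[C:4](=[N:5]\C(=O)O)[CH:7]=O`. C4 carries an amino group, a double bond to N5 and the formyl carbon C7. N5 in turn carries a carboxylic acid group. The product is `[NH2+]=[C-:4][N:5](C(=O)O)[CH:7]=O`. There the formyl group sits on N5, and C4 is drawn with a negative formal charge next to a positively charged nitrogen. Two bonds must therefore change: C7-N5 forms and C4-C7 breaks. C4, N5 and C7 are the three reacting atoms, so the transition state contains a three-membered ring.

What would one guess from the structures alone? A forecaster who saw no numbers reasoned that the product, with its divalent carbon, should be a high-energy species. It reasoned that the step would therefore be strongly uphill and that the transition state should come late. The forecaster pictured C7 bridging C4 and N5 during the migration. It expected the forming and the breaking bond to change in a coupled way, so that the path would have one smooth stage. The forecaster thought that the acid group on N5 would add to the cost, while the amino group on C4 was thought to be the only help. On the whole it expected a very demanding barrier.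

Now we follow the path. Two conventions come in here, each said once: barriers are counted from the minimum at the reactant end of the path; unless something else is named they are given in electronic energy, in the gas phase, at B3LYP-D3(BJ)/def2-SVP, and the bond orders are of Wiberg's kind, in the IAO basis.

The question of height belongs to the bridged arrangement of C7. For it the calculation gives a barrier of 50.7 kcal/mol in electronic energy above the minimum at the reactant end of the path at B3LYP-D3(BJ)/def2-SVP in the gas phase. With the second functional on the same geometry it gives a barrier of 50.9 kcal/mol in electronic energy above the minimum at the reactant end of the path at ωB97M-V/def2-TZVP//B3LYP-D3(BJ)/def2-SVP in the gas phase. On the height, then: the blind forecast of 58.0 kcal/mol for the barrier in electronic energy above the minimum at the reactant end of the path at B3LYP-D3(BJ)/def2-SVP in the gas phase came out 7.3 kcal/mol too high.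

Where does this point lie? According to the calculation, the transition state comes at 42% of the stretch of the path in which the bonds change. On its position: the blind forecast that the transition state would be late does not hold: judged by how far the bond changes have come, the transition state is central.

Next, look just beyond the top, and keep your eye on both distances from C7, the one to N5 and the one to C4. In the calculation, 49% into the stretch of the path in which the bonds change, the electronic energy at B3LYP-D3(BJ)/def2-SVP in the gas phase stands at 48.2 kcal/mol above the minimum at the reactant end of the path; C7-N5 is 1.54 Å long (bond order 0.77), C4-C7 is 1.87 Å long (0.40).

Now go on to the end of the stretch and ask the same two things of C7: how it is held by N5, and what is left of its tie to C4. There, 100% into that stretch the energy stands at 29.6 kcal/mol; C7-N5 is 1.45 Å long (bond order 0.95), C4-C7 is 2.30 Å long (0.06).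

You will also want to know how the two bond changes are timed against each other. At the top itself the calculation finds that C7-N5 is further along than C4-C7 at the transition state. On the sequence over the whole path: the blind forecast that the two bonds would change together along the path has the numbers leaning against it: they put C7-N5 ahead of C4-C7, though not by enough on every measure for a firm call.

That leaves the form of the path from one end to the other. On that: the forecast that the path would run in one stage holds: the path has a single stage.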